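`Fc1cc(F)cc([C:6]#[N+:8][S-:2])c1.C[C:4]#[C:7]Br>>C[c:4]1[s:2][n:8][c:6](-c2cc(F)cc(F)c2)[c:7]1Br`

`Fc1ccccc1[C:6]#[N+:8][S-:2].C[C:4]#[C:7]Br>>C[c:4]1[s:2][n:8][c:6](-c2ccccc2F)[c:7]1Br`

The two reactions drawn here belong to one class: read from left to right, each is a 1,3-dipolar cycloaddition of a nitrile sulfide to an alkyne.

One change separates the two reactions: the fluorine pattern on the aryl group attached to C6. The 3,5-difluorophenyl member has fluorines on both meta carbons of that ring; the 2-fluorophenyl member has one fluorine, on an ortho carbon. The aryl group is bonded straight to C6, an atom that gains a bond, and the fluorines stand on the ring beyond it, off the reacting atoms.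

Everything else in the drawings is the same. The aryl-bearing molecule in each reaction is a nitrile sulfide: C6 is bonded to N8 and N8 to S2, with a formal positive charge on N8 and a formal negative charge on S2. The partner in both is a brominated propyne: C4 carries the methyl group and C7 carries the bromine.

Two bonds form, the same ones in both members. C6-C7 forms between the nitrile carbon and the bromine-bearing alkyne carbon, and S2-C4 forms between sulfur and the methyl-bearing alkyne carbon. Nothing breaks as drawn. The triple bonds C6-N8 and C7-C4 of the reactants are ring bonds in the products.

Each product is an isothiazole, a five-membered ring with sulfur and nitrogen side by side. Going round, the ring runs S2, N8, C6, C7, C4, with the aryl group on C6, bromine on C7 and methyl on C4. The aryl group keeps the fluorines it had in the reactant.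

Both kinds of energy are computed on one set of geometries, optimised at B3LYP-D3(BJ)/def2-SVP, with the harmonic frequencies from there; the level and the medium stay the same throughout: B3LYP-D3(BJ)/def2-SVP, in the gas phase; which barrier is the lower is said only for gaps over 1.0 kcal/mol; either member's barrier starts from the separated molecules; 298.15 K and 1 atm, ideal gas, are the conditions of the free energies; the free energy, unlike the electronic energy, counts that two separate molecules give up free motion to reach one saddle point.

The barriers in electronic energy are 8.9 kcal/mol for the 3,5-difluorophenyl member and 8.8 kcal/mol for the 2-fluorophenyl member, a gap of 0.1 kcal/mol: too close to call.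

The 3,5-difluorophenyl member comes to a barrier of 19.1 kcal/mol in free energy, the 2-fluorophenyl member to one of 20.6 kcal/mol; between the two lies a gap of 1.5 kcal/mol, the 3,5-difluorophenyl member being the lower.

The change from electronic energy to free energy moves the 3,5-difluorophenyl member's barrier by +10.2 kcal/mol and the 2-fluorophenyl member's by +11.8 kcal/mol; with its sign, as the 2-fluorophenyl member's barrier less the 3,5-difluorophenyl member's, the gap reads -0.1 kcal/mol and then +1.5 kcal/mol: a move of 1.6 kcal/mol.

Over 312 counted pairs, made of 247 reactions of this class, the sizes of the moves have these medians: 11.5 kcal/mol for a barrier, 0.4 kcal/mol for a gap; for eight of ten gaps the move is 1.0 kcal/mol or less; of the 99 pairs whose gap is called in electronic energy, the order in free energy is the same in 73, the reverse in none and too close to call in 26; the count takes in this pair too.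

When a further pair of the class is taken up, carry the gap over from electronic energy to free energy unchanged and allow 1.0 kcal/mol, which covers eight cases of ten; against a gap's 0.4 kcal/mol, a barrier's own median move is 11.5 kcal/mol: twice as much or more; none of these numbers says how accurate the harmonic treatment is.

With 1.6 kcal/mol, the move of this pair's gap lies beyond the allowance of 1.0 kcal/mol; too close to call in electronic energy, the pair's order is called in free energy: the 3,5-difluorophenyl member has the lower barrier.

How often such an estimate holds was counted on some computed cases of the class; for further cases it may hold less often.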